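`Cc1[c:1]([NH:7][C:3](=[O:5])[c:2]2[cH:6]ccc(c2)[N+]([O-])=O)c2c(cccc2)nc1-c1cc(ccc1)Cl`

The carbonyl carbon C3 carries the oxygen O5 and the benzene ring entered at C2, and that ring bears a nitro group at a meta position. The nitrogen N7 carries the hydrogen H7 and C1, a ring carbon of a quinoline. On the quinoline, C1 stands between a carbon bearing a methyl group and the fused benzene ring, while the carbon beside the ring nitrogen bears a chlorophenyl group with its chlorine at a meta position. The whole molecule is `Cc1[c:1]([NH:7][C:3](=[O:5])[c:2]2[cH:6]ccc(c2)[N+]([O-])=O)c2c(cccc2)nc1-c1cc(ccc1)Cl`.

No bond forms or breaks: this is a turn around the carbon-nitrogen bond in an N-aryl amide. The moving part is the bond C3-N7, with the carbonyl group on the one side and the quinoline and H7 on the other. Energies and geometries stem from a neural network potential named OrbMol v2.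

The drawing leaves several matters open. Which atom sits on the side of O5 at each end of the turn? How do the substituents on N7 pass the carbonyl plane? Does the bond C3-N7 stretch on the way? Does N7 stay flat, or does it fold at the top of the path? Does the nitrobenzene ring keep its place against the carbonyl group? Do the aromatic groups stay still? What height does the path reach, and where does it end?

The side of O5 is held by C1 in the first minimum and by H7 in the second minimum. The torsion angle O5-C3-N7-H7 passes from about 165° through 52° in the transition state to about 5°, and the torsion angle O5-C3-N7-C1 is about 0° in the first minimum, -76° at the transition state and about -165° in the second minimum. At the saddle point C1 and H7 straddle the carbonyl plane and lean toward O5. C3-N7 runs from 1.37 Å through 1.44 Å at the saddle point to 1.37 Å. The total of the bond angles around N7 goes from 357° in the first minimum to about 340° at the saddle and to 359° in the second minimum.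

On the carbonyl side, attention passes to the bond that links C3 to the nitrobenzene ring. C3-C2 runs from 1.50 Å through 1.49 Å at the saddle point to 1.50 Å. At the transition state the departure from flat about C3-C2 comes to about 5°; it is about 20° in the first minimum and about 35° in the second minimum. OrbMol v2 imitates ωB97M-V in def2-TZVPD. The neighbours of the amide share in the path: the group joined through C1-N7 turns as well, and a turn about C3-C2 comes with the motion.

Values are gas-phase electronic energy, counted from the first minimum. The path crosses a saddle point 15.3 kcal/mol above the start. A single initial conformer underlies the barrier. The step ends 2.1 kcal/mol above its start. The profile is completed by a return barrier of 13.2 kcal/mol. Only one of the two ways over the top was calculated.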